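Let us put on the board what the forecaster could see, and what it could not. It had the two drawings, `C[O:3][C:5](=O)[NH:4][CH2:7]C` on the left, `C[CH3:7]` and `C[O:3][N:4]=[C:5]=O` on the right, and the list of bonds that change. It had no energy, no distance, no bond order.

What do the drawings say? N4 carries three things: the hydrogen H4, the ethyl carbon C7, and the carbonyl carbon C5. C5 in turn carries the methoxy oxygen O3. On the product side the ethyl group and H4 have left as ethane, so C7-N4 breaks, N4-H4 breaks and C7-H4 forms. The methoxy group has moved from carbon to nitrogen, so C5-O3 breaks and N4-O3 forms. That makes three bonds broken and two made in a single step.

Now the forecaster's line of thought. The forecaster reasoned that C7 would have to swing toward H4 while both still hold on to N4, and it thought that this would demand a very tight cyclic arrangement. The forecaster argued that three strong bonds would be traded for a weak nitrogen-oxygen bond and one carbon-hydrogen bond, so the step should cost a great deal of energy overall. From that the forecaster inferred a transition state that should look like the products. It expected C7-N4 to be much stretched there, with ethane close to finished. It expected N4-H4 to be stretched as well, though by a smaller amount. The barrier, the forecaster concluded, should lie beyond anything an ordinary thermal process could supply.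

We turn to the saddle point that the calculation locates, and we start with geometry. The nitrogen's two departing bonds begin with C7-N4 at 1.45 Å at the reactant end of the path and N4-H4 at 1.01 Å. At the top, the calculation gives lengths of 1.14 Å for C7-H4 and 1.87 Å for N4-O3 and 1.59 Å for N4-H4 and 1.47 Å for C5-O3 and 2.66 Å for C7-N4 at the transition state. For the ethane side we can set next to this C7-H4 at 1.10 Å at the product end of the path, and for the methoxy side N4-O3 at 1.39 Å.

How far has each bond gone? A word on terms: by bond order is meant the Wiberg bond order in the IAO basis, by charge the IAO charge, at B3LYP-D3(BJ)/def2-SVP. On the ethane side the calculation finds that C7-N4 stands at 85% of its change in bond order at the transition state, and that C7-H4 stands at 81% of its change in bond order. On the methoxy side, N4-O3 stands at 46% of its change in bond order, and C5-O3 stands at 32% of its change in bond order. Between the two sides, along the path C7-N4 changes before N4-O3, and along the path C5-O3 lags behind C7-H4. Even so, along the path the bonds change in one stage. Over all five bonds, on average the several forming and breaking bonds stand at 65% of their change in bond order at the transition state.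

Now we need energies, and with them a convention: the level is M06-2X/def2-TZVP//B3LYP-D3(BJ)/def2-SVP in the gas phase and the energies are given in electronic energy, unless something else is named; a barrier is counted from the minimum at the reactant end of the path. For the cost of the whole step the calculation gives a reaction energy of 76.3 kcal/mol in electronic energy between the minima at the two ends of the path at M06-2X/def2-TZVP//B3LYP-D3(BJ)/def2-SVP in the gas phase. For the height of the saddle point, the same saddle point gives a barrier in electronic energy above the minimum at the reactant end of the path in the gas phase of 105.0 kcal/mol at B3LYP-D3(BJ)/def2-SVP, 107.4 kcal/mol at ωB97M-V/def2-TZVP and 111.6 kcal/mol at M06-2X/def2-TZVP.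

So to the guesses, one at a time. On the look of the saddle point: the blind forecast that the transition state would be late holds: the transition state is late. On the bond from nitrogen to the ethyl carbon: the blind forecast of 2.10 Å for C7-N4 at the transition state came out 0.56 Å too short. On the bond from nitrogen to hydrogen: the forecast of 1.35 Å for N4-H4 came out 0.24 Å too short. And on the height: the blind forecast of 92.0 kcal/mol for the barrier in electronic energy above the minimum at the reactant end of the path at M06-2X/def2-TZVP//B3LYP-D3(BJ)/def2-SVP in the gas phase came out 19.6 kcal/mol too low.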